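Start with what sits on the reacting atoms in the drawing: `CCOC(C)(C)[C:9]#[CH:7].C1CO[BH:5]O1>>CCOC(C)(C)[C:9](=[CH2:7])[B:5]1OCCO1`. As drawn, from left to right, this step is a hydroboration of an alkyne by a free monomeric borane, boron and hydrogen adding to one side over four centres. On the left, the alkyne has C7 at its open end, with one hydrogen of its own. C9, the other carbon of the triple bond, is bonded to a carbon that carries two methyl groups and an ethoxy group. The borane partner is a five-membered ring of one boron, two oxygens and two methylene carbons. B5 is that boron: it has the two ring oxygens as neighbours and H5 as its third partner. On the right stands one molecule, an alkene with a methylene end. Two bonds are new there: C9-B5 forms, joining the boron ring to the inner carbon of the alkyne, and C7-H5 forms at the open end. One bond is gone: B5-H5 breaks, and H5 passes from B5 to C7. C9-C7, triple on the left, is drawn double on the right. C7 carries two hydrogens on that side, the former H5 and the one it had. B5 has C9 and the two ring oxygens as its neighbours there. Electronic energies in the gas phase are used throughout; one set of geometries, optimised at B3LYP-D3(BJ)/def2-SVP, serves both levels; reaction energies are differences between the separate, relaxed molecules of the two sides. For this step the calculation gives a reaction energy of -53.1 kcal/mol at B3LYP-D3(BJ)/def2-SVP and of -47.1 kcal/mol at B3LYP-D3(BJ)/def2-TZVP: the reaction energy shifts by +6.0 kcal/mol. Over 155 counted steps of this class, the shift has its median at +4.6 kcal/mol; +4.1 kcal/mol to +5.4 kcal/mol holds eight of ten; among those counted, this step lies over that span. As to a further step of the class, the estimate of the reaction energy at B3LYP-D3(BJ)/def2-TZVP is the value at B3LYP-D3(BJ)/def2-SVP plus 4.6 kcal/mol; 0.8 kcal/mol is the margin, that span's farthest reach from its median; it is the shift's spread that the margin measures: how near either level comes to the true value is another matter. On this step: -53.1 kcal/mol plus 4.6 kcal/mol gives -48.5 kcal/mol; at B3LYP-D3(BJ)/def2-TZVP the calculation gives -47.1 kcal/mol, 1.4 kcal/mol away, outside the margin; taken over unchanged, the value at B3LYP-D3(BJ)/def2-SVP would lie 6.0 kcal/mol from the one at B3LYP-D3(BJ)/def2-TZVP.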